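Which bonds have to be made and broken in `c1ccc([C:1]2=[CH:9][C:10](=[O:2])[C:7](=[O:5])[O:6]2)c(C2CC2)c1>>c1ccc([C:1]([CH:9]=[C:10]=[O:2])=[O:6])c(C2CC2)c1.[C-:7]#[O+:5]`, and how high is the barrier of this step?

As drawn, from left to right, this step is a loss of carbon monoxide from a furan-2,3-dione to an alpha-oxoketene.

Two bonds have to be broken, O6-C7 and C7-C10, and none has to be made. The reactant `[O:2]=[C:10]1[CH:9]=[C:1](c2ccccc2C2CC2)[O:6][C:7]1=[O:5]` is a five-membered ring of C1, C9, C10, C7 and O6. C1 and C9 carry the ring's carbon-carbon double bond. C10 bears the ketone oxygen O2. C7, its neighbour in the ring, bears the exocyclic oxygen O5 and is bonded to the ring oxygen O6. C9 carries one hydrogen. C1 carries the aryl substituent, a benzene ring with a cyclopropyl group at the position ortho to C1. Breaking O6-C7 and C7-C10 takes C7 out of the ring with O5 attached, and this pair leaves as `[C-:7]#[O+:5]`, in which C7-O5 is drawn as a triple bond, with a formal negative charge on C7 and a formal positive charge on O5. The ring is open in the other product, `[O:2]=[C:10]=[CH:9][C:1](=[O:6])c1ccccc1C1CC1`. There O6-C1 rises to a double bond, C9-C1 drops to a single bond, and C10-C9 rises to a double bond. C1 now bears O6 as a ketone oxygen beside the aryl substituent, and C10, at the end of the chain, carries double bonds to both C9 and O2.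

In this class one molecule passes through the saddle point; level, geometries and harmonic frequencies: B3LYP-D3(BJ)/def2-SVP, gas phase; both barriers count from the reactant at its lowest located minimum. The zero-point energy is the vibrational energy left at absolute zero; the saddle point's share less the starting point's is added to the electronic barrier. In electronic energy the barrier is 29.5 kcal/mol, with zero-point energy 26.5 kcal/mol: this step's correction comes to -3.0 kcal/mol. 337 steps of the class are counted: their median correction is -2.8 kcal/mol, and four of five run from -3.0 kcal/mol to -2.6 kcal/mol; this step's correction lies at the lower end of that range. The rule to carry over: electronic barrier less 2.8 kcal/mol gives the barrier with zero-point energy, within 0.2 kcal/mol for at least four in five counted steps. Applied here the rule yields 26.7 kcal/mol, the calculation 26.5 kcal/mol; that leaves 0.2 kcal/mol, which is inside the margin.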